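Bonds to make and break in `c1ccc(/[N:5]=[CH:7]/[CH:1]=[CH:8]\[CH3:9])cc1>>c1ccc([NH:5]/[CH:7]=[CH:1]\[CH:8]=[CH2:9])cc1`: H9-C9 breaks and H9-N5 forms. The step drawn here, read from left to right, is a [1,5] sigmatropic shift of hydrogen from a methyl group, cis to the imine carbon and facing the lone pair of nitrogen, to the nitrogen of a 1-azadiene, giving a dienamine. The reactant is an open chain of five atoms, N5, C7, C1, C8 and C9, with a phenyl ring on N5. N5 is doubly bonded to C7 and bears no hydrogen. C7 and C1 each carry one hydrogen and are joined by a single bond. C1 is doubly bonded to C8, which also carries one hydrogen and the methyl carbon C9, the source of H9. Neither molecule has a formal charge. Along the chain, C9-C8 rises to a double bond, C8-C1 drops to a single bond, C1-C7 rises to a double bond and C7-N5 drops to a single bond. In the dienamine, N5 bears the former H9, the phenyl ring and C7, and C9 is a methylene end. N5 and C8 are drawn cis across the C1-C7 double bond. Both barriers are electronic energies in the gas phase, counted from the reactant at its lowest located minimum, on geometries from B3LYP-D3(BJ)/def2-SVP. Between B3LYP-D3(BJ)/def2-SVP and B3LYP-D3(BJ)/def2-TZVP this step's barrier moves by +1.5 kcal/mol: from 25.1 kcal/mol to 26.6 kcal/mol. The median move among 193 steps of its class computed alike is +1.8 kcal/mol; eight of ten are found in the span from +1.5 kcal/mol to +2.7 kcal/mol: this step lies at the lower edge of that span. The class's median added to the barrier at B3LYP-D3(BJ)/def2-SVP estimates the barrier at B3LYP-D3(BJ)/def2-TZVP for a next step computed alike, 0.9 kcal/mol being the allowance: among the steps counted the allowance covered eight of ten or more. If nothing is added, this step's barrier at B3LYP-D3(BJ)/def2-SVP is 1.5 kcal/mol off the one at B3LYP-D3(BJ)/def2-TZVP; the sum with the median is 26.9 kcal/mol, 0.3 kcal/mol the distance left: within the allowance. This step belongs to the 193 steps counted.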